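Two bonds have to change in `c1ccc(Cc2cc[c:5]([N+:4]#[C-:1])cc2)cc1>>c1ccc(Cc2cc[c:5]([C:1]#[N:4])cc2)cc1`: C5-C1 forms and C5-N4 breaks. As drawn, from left to right, this step is a rearrangement of an isocyanide to a nitrile.

The reactant `[C-]#[N+]c1ccc(Cc2ccccc2)cc1` consists of two benzene rings joined through one methylene carbon. One of these rings is a plain phenyl group, with the methylene carbon as its sole substituent. The other ring carries two substituents in para relation to each other, the methylene carbon and the reacting group. The product `N#Cc1ccc(Cc2ccccc2)cc1` keeps this skeleton and has the same molecular formula, and the discussion can stay with a small set of atoms.

In the reactant, C5 is a benzene ring carbon bonded to N4, and N4 is bonded in turn to the terminal atom C1. As drawn, N4 carries a formal positive charge, C1 carries a formal negative charge, and a triple bond joins the two atoms. Read outward from the ring, the sequence of atoms is carbon, nitrogen, carbon.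

In the product, the sequence read outward from the ring is carbon, carbon, nitrogen. C5 is bonded to C1, C1 is bonded to N4, and N4 is the terminal atom. The drawing of the product has no formal charges, and a triple bond again joins C1 and N4.

Now the surroundings of the reacting atoms. C5 has two ring neighbours, and each of them is an unsubstituted ring carbon bearing one hydrogen. Neither position next to C5 holds a substituent. The one other substituent on this ring stands para to C5: the methylene carbon, which bears the phenyl group, so that the ring carries a benzyl group at that position. C5 bears no hydrogen on either side of the reaction, and neither C1 nor N4 bears a hydrogen or any further group. The methylene carbon and the phenyl group are drawn identically in both structures. The change as drawn is confined to which of the two atoms C1 and N4 is attached to C5.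

At B3LYP-D3(BJ)/def2-SVP in the gas phase: electronic energies, counted from the minimum at the reactant end of the path; a bond's progress is the share made of its change in Wiberg bond order between the path's two ends. This step's barrier is 42.0 kcal/mol and its reaction energy -19.5 kcal/mol. The saddle point in numbers: C5-C1 1.63 Å (bond order 0.70) and C5-N4 1.79 Å (bond order 0.44). On the mean the two forming and breaking bonds have come 61% of their way at the saddle point; the 195 steps of its class computed alike show a median of 61%, eight of ten between 53% and 62%: this step lies at that median. Taken class by class, 87 classes computed alike: the classes' saddle points lie at a median of 27% in the third with the most downhill median reaction energies (-107.9 kcal/mol to -31.5 kcal/mol), 39% in the middle third, 51% in the third at the uphill end (-9.5 kcal/mol to +39.7 kcal/mol); this step's class, at -19.3 kcal/mol, belongs to the middle third; for related steps textbooks know this direction, the more downhill the earlier the saddle point, as the Hammond postulate. Eight of ten or more of the steps of this step's class keep within 8 points of its median; allow for as much on a next step of the class.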